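How high is the barrier of the step `COC(OC)[C:4](=O)[C:2]1(C)[CH:1]=[CH:8][CH:3]=[CH:6]1>>COC(OC)[C:4](=O)[C@H:1]1[C:2](C)=[CH:6][CH:3]=[CH:8]1`, and what does its transition state look like?

The forecaster thought that the step would turn on the carbonyl carbon C4. As drawn, from left to right, this step is a [1,5]-sigmatropic shift of an acyl group around a cyclopentadiene ring.

The structures show what has to happen. The reactant `COC(OC)[C:4](=O)[C:2]1(C)[CH:1]=[CH:8][CH:3]=[CH:6]1` holds a ring of five carbon atoms. C2 is the saturated ring carbon, and it carries a methyl group and the acyl group. The acyl carbon C4 bears the carbonyl oxygen and a dimethoxymethyl group. C1 is a ring neighbour of C2 and holds one hydrogen. In the product `COC(OC)[C:4](=O)[C@@H:1]1[CH:8]=[CH:3][CH:6]=[C:2]1C` the acyl group stands on C1, which keeps its hydrogen, and C2 keeps the methyl group as an alkene carbon. So C4-C1 forms and C4-C2 breaks. The drawing moves the double bonds as well: C2-C6 rises to a double bond, C8-C3 rises to a double bond, C1-C8 drops to a single bond and C3-C6 drops to a single bond.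

The forecaster argued that C4 should offer an empty orbital of pi type. It reasoned that this orbital could accept density from the diene as the acyl group bridged the two ring carbons. The forecaster concluded that the transition state would be stabilised well beyond anything a saturated alkyl group could reach. The dimethoxymethyl group was thought to make the ketone slightly more electrophilic, and that should help a little. The forecaster judged that the methyl group on C2 would be a spectator and would raise the energy of the reactant a little. The forecaster guessed the barrier from these arguments. The forecaster pictured C4 bridging C1 and C2 symmetrically. Both partial bonds should be long and of similar length. The forecaster judged that the transition state would be central.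

Now to the calculation. What follows is electronic energy at ωB97M-V/def2-TZVP on geometries from B3LYP-D3(BJ)/def2-SVP in the gas phase, with each barrier counted from the minimum at the reactant end of the path, wherever nothing else is named. The climb to the transition state comes out as a barrier of 21.9 kcal/mol in electronic energy above the minimum at the reactant end of the path at ωB97M-V/def2-TZVP//B3LYP-D3(BJ)/def2-SVP in the gas phase. The blind forecast of 18.0 kcal/mol for the barrier in electronic energy above the minimum at the reactant end of the path at ωB97M-V/def2-TZVP//B3LYP-D3(BJ)/def2-SVP in the gas phase came out 3.9 kcal/mol too low. Next comes a reaction energy of -2.2 kcal/mol in electronic energy between the minima at the two ends of the path at ωB97M-V/def2-TZVP//B3LYP-D3(BJ)/def2-SVP in the gas phase.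

The geometry is the next question. The path has a single stage. Its saddle point has a single imaginary frequency of 503i cm-1. The optimised minima have C4-C2 at 1.55 Å at the reactant end of the path and C4-C1 at 1.54 Å at the product end of the path. The optimised saddle point has C4-C1 at 1.89 Å at the transition state. The forecast of 2.18 Å for C4-C1 came out 0.29 Å too long. The breaking bond in that structure stands at C4-C2 at 1.89 Å. The forecast of 2.10 Å for C4-C2 came out 0.21 Å too long.

How far the bonds have travelled is the remaining question. The bond orders are of Wiberg's kind, in the IAO basis and the charges are IAO charges, at B3LYP-D3(BJ)/def2-SVP. The two partial bonds carry C4-C1 with a bond order of 0.45 at the transition state and C4-C2 with a bond order of 0.44. Around the ring the calculation has C2-C6 with a bond order of 1.29 and C8-C3 with a bond order of 1.42. The other two ring bonds on the list are C1-C8 with a bond order of 1.33 and C3-C6 with a bond order of 1.44. C4-C1 makes up 52% of the stretching of the two forming and breaking bonds in the imaginary mode, and C4-C2 makes up 48% of the stretching of the two forming and breaking bonds in the imaginary mode. C4-C1 stands at 46% of its change in bond order at the transition state, and C4-C2 stands at 53% of its change in bond order. The two forming and breaking bonds have made 49% of their change in bond order on average. The blind forecast that the transition state would be central holds: the saddle point is central.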